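Notes to self on this step, starting from the groups at the reacting atoms as the drawing gives them: `O=C1CC[N+:1](=[CH2:2])[N-:9]1.C1CC1[CH:7]=[CH2:8]>>O=C1CC[N:1]2[CH2:2][C@H:7](C3CC3)[CH2:8][N:9]12`.

As drawn, from left to right, this step is a 1,3-dipolar cycloaddition of an azomethine imine to an alkene.

The dipole `[CH2:2]=[N+:1]1CCC(=O)[N-:9]1` is built on a five-membered ring holding both nitrogens, a carbonyl group and two methylene groups. The positive charge is drawn on N1, which carries a double bond out of the ring to C2, a bare methylene end. The negative charge is drawn on N9, and the carbonyl carbon sits directly on that nitrogen. The alkene `[CH2:8]=[CH:7]C1CC1` has two different ends: C7 bears a cyclopropyl group and one hydrogen, while C8 is a bare methylene end.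

The right side is a single molecule, `O=C1CC[N:1]2[CH2:2][C@H:7](C3CC3)[CH2:8][N:9]12`, with no formal charges left on it. It has two five-membered rings sharing the nitrogen-nitrogen bond. Two bonds form. C2-C7 is a new bond, joining the methylene end of the dipole to the alkene carbon with the cyclopropyl group. N9-C8 is the other new bond, joining the nitrogen next to the carbonyl to the methylene end of the alkene. C2-N1 drops to a single bond, and C7-C8 drops to a single bond as well. C7 is drawn as a stereocentre in the product, with its hydrogen and cyclopropyl group on it.

In this class two molecules become one; the two reaction energies told here are taken between the separate, relaxed molecules of the two sides, as the product side's energy less the reactant side's; geometries, harmonic frequencies and energies are all computed at B3LYP-D3(BJ)/def2-SVP in the gas phase. In electronic energy the reaction energy is -41.8 kcal/mol, with zero-point energy -36.8 kcal/mol: this step's correction comes to +5.0 kcal/mol. Every vibration keeps some energy even at absolute zero, its zero-point energy; one molecule made from two has more vibrations than the two had together. Class aside, over 22,029 computed steps in which two molecules become one, none larger than 28 non-hydrogen atoms, the median correction is +4.5 kcal/mol, four in five from +3.4 kcal/mol to +5.6 kcal/mol; for a step whose class is not counted, that gives: electronic reaction energy plus 4.5 kcal/mol, margin 1.1 kcal/mol. That margin comes from the classes counted, most of them cycloadditions, and holds less often outside them. The 238 steps counted for this class have their median correction at +4.7 kcal/mol, and four in five of the corrections lie between +4.3 kcal/mol and +5.1 kcal/mol; the step told here stands inside that range. To estimate the reaction energy with zero-point energy of a further step of this class, add 4.7 kcal/mol to its electronic reaction energy and allow 0.4 kcal/mol (how far that range reaches from its median); both margins are on the correction between the two kinds of energy, neither on the level's own error. For this step the coarser estimate is -37.3 kcal/mol, the computed value -36.8 kcal/mol: 0.5 kcal/mol away, inside the coarser rule's margin of 1.1 kcal/mol. By the class's median, -41.8 kcal/mol plus 4.7 kcal/mol, the estimate for this step is -37.1 kcal/mol: a gap of 0.3 kcal/mol to the computed -36.8 kcal/mol, inside the class's margin of 0.4 kcal/mol; here the class's rule comes nearer.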